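The forecaster could see the structures, the bonds that change and what was asked, and it could see no number of the calculation. The step, with labels on the reacting atoms, is `C1c2c(c(c(c(C)c2[C:3](=[CH2:2])C=1C)CCO)C)O.[CH2:4][N:1](C)C>>c12c([C:3]([CH2:2][CH2:4][N:1](C)C)C(=C2)C)c(C)c(CCO)c(C)c1O`.

What happens here is an addition of a carbon radical at the methylene end of a vinyl arene.

The substrate `Cc1c(CCO)c(C)c2[C:3](C(=Cc2c1O)C)=[CH2:2]` carries a methylene carbon, C2, doubly bonded to C3 of a five-membered ring fused to an arene. That arene bears a hydroxyl group, two methyl groups and a hydroxyethyl chain. The dimethylaminomethyl radical `C[N:1](C)[CH2:4]` has its radical centre at C4, bonded to N1. C2-C4 forms and C2-C3 turns into a single bond. In the product `[CH2:2]([C:3]1C(C)=Cc2c(c(C)c(CCO)c(C)c12)O)[CH2:4][N:1](C)C` the unpaired electron sits on C3.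

How high should the barrier be? The forecaster reasoned that the nitrogen lone pair makes the attacking radical strongly nucleophilic. It expected the substrate to offer a low-lying acceptor orbital with a large coefficient at C2. The forecaster concluded that polar and orbital effects should both favour the addition. The forecaster judged that the new radical at C3 should be delocalised over the five-membered ring and into the fused arene. The step was thought to be strongly exothermic. The forecaster assumed that tightening the soft intermolecular modes should add to the electronic barrier in the free energy.

How far apart should C2 and C4 stand at the transition state? The forecaster reasoned that an exothermic addition of a stabilised nucleophilic radical should have an early transition state. That should leave the forming bond stretched.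

The structures and energies come from OrbMol v2, a neural network potential.

Throughout, counting starts at the complex of both partners, in gas-phase free energy (low modes after Grimme, 298 K, 1 atm).

What happens to the bonds beside the new one? The double bond under attack appears with C2-C3 measuring 1.33 Å at the path's start, C2-C3 measuring 1.35 Å in the transition state and C2-C3 measuring 1.49 Å at the product end of the path. On the radical side the optimised structures have N1-C4 at 1.38 Å at the path's start, N1-C4 measuring 1.36 Å in the transition structure and N1-C4 measuring 1.45 Å at the end of the path.

What is the energy of the step? The addition comes with a reaction energy that comes to -22.7 kcal/mol between the two end minima.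

And its height? The calculation arrives at a barrier that comes to 3.5 kcal/mol. The blind forecast of 5.0 kcal/mol for the barrier turned out 1.5 kcal/mol too high. The start is one located arrangement of the partners, in one conformer, which need not be the lowest.

That leaves the new bond. The product has C2-C4 of length 1.55 Å at the end of the path. The optimised saddle point shows C2-C4 measuring 2.60 Å in the transition structure. The forecast of 2.38 Å for C2-C4 came out 0.22 Å too short. The potential approximates ωB97M-V with def2-TZVPD.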